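Which bonds change in the step `C1CC1[N+:5](=[CH2:1])[O-:6].C[C:8]#[C:9]Br>>C[C:8]1=[C:9](Br)[CH2:1][N:5](C2CC2)[O:6]1`, and how high is its barrier?

One partner, `[CH2:1]=[N+:5]([O-:6])C1CC1`, has its reacting atoms in a chain: the methylene carbon C1, the nitrogen N5 and the oxygen O6. C1 carries two hydrogens and is doubly bonded to N5. N5 bears the formal positive charge and a cyclopropyl group, a three-membered carbon ring. O6 is singly bonded to N5, bears the formal negative charge and carries nothing else. The other partner, `C[C:8]#[C:9]Br`, is built around a carbon-carbon triple bond between C8 and C9. C8 carries a methyl group and C9 carries a bromine atom, so each end of the triple bond has one substituent and neither has a hydrogen.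

C1 and O6 stand at the ends of the chain, and C8 and C9 are the two carbons on offer, so three atoms and two atoms close to a ring of five. The product `C[C:8]1=[C:9](Br)[CH2:1][N:5](C2CC2)[O:6]1` tells which end goes where. C1 is bonded to C9, the carbon with the bromine, and O6 is bonded to C8, the carbon with the methyl group. Going round the ring one meets O6, N5, C1, C9, C8 and then O6 again. So the methyl group stands on the ring carbon next to the oxygen, the bromine stands on the ring carbon next to the methylene carbon, and the cyclopropyl group stays on N5.

Bond by bond, C1-C9 forms and O6-C8 forms in the same step. C1-N5 drops to a single bond. C9-C8 drops to a double bond, which stays in the ring as drawn. The formal charges on N5 and O6 are gone in the product as drawn. At the saddle point the reacting atoms form a ring of five atoms.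

No structure was relaxed in a solvent: each number there rests on single points at the gas-phase geometries and is set against the gas phase; energies are electronic, at B3LYP-D3(BJ)/def2-SVP, the barrier counted from the complex of the two partners; 0.5 kcal/mol or less counts as about the same.

The calculation finds a barrier of 15.9 kcal/mol in the gas phase.

In the conductor-like model acetonitrile raises the barrier by 1.0 kcal/mol and toluene raises it by 0.5 kcal/mol: the second counts as about the same as in the gas phase.

In SMD acetonitrile raises the barrier by 0.1 kcal/mol and toluene lowers it by 0.2 kcal/mol: both count as about the same as in the gas phase.

The two continuum models part most for acetonitrile: SMD gives a barrier 0.9 kcal/mol lower than the conductor-like model.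

The charges are IAO charges.

The labelled atoms are C1, the methylene carbon, N5 and O6 of the one partner, and C8 and C9, the carbons of the triple bond of the other: at them C1-C9 and O6-C8 form, C1-N5 drops to a single bond and C9-C8 drops to a double bond.

Signs aside, the labelled atoms bear 0.24 e less charge at the transition state than at the reactant end of the path.

Take 100 steps computed alike whose labelled atoms bear over 0.10 e less charge, signs aside, at the transition state: acetonitrile in the conductor-like model lowers the barrier in 31 of them, leaves it about the same in 36 and raises it in 33; this step is among the 33 with the higher barrier; in SMD acetonitrile leaves this step's barrier about the same.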